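`O=C(C1CC[C:2](=[O+:4][O-:5])CC1)C(F)(F)F`

Which bonds have to be made and which broken at C2, O4 and O5 in `O=C(C1CC[C:2](=[O+:4][O-:5])CC1)C(F)(F)F>>O=C(C1CC[C:2]2(CC1)[O:4][O:5]2)C(F)(F)F`?

As drawn, from left to right, this step is a closure of a carbonyl oxide to a dioxirane.

One bond is new on the product side: C2-O5 forms, and it closes a three-membered ring of C2, O4 and O5. No bond is gone on the product side, and C2-O4 drops to a single bond.

Start with the reactant, which is built on a six-membered carbon ring. C2 is one ring carbon, bonded to two ring methylene groups and double-bonded to O4. O4 bears a formal positive charge and is joined to O5, a terminal oxygen with a formal negative charge and no other partner. This chain of C2, O4 and O5 is the carbonyl oxide. The ring carbon opposite C2 bears a hydrogen and a ketone carbonyl, whose other substituent is a trifluoromethyl group.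

The product is a spiro dioxirane with that ketone intact, and it carries no formal charges. C2 has four neighbours: its two ring carbons, O4 and O5. It is the one atom shared by the six-membered ring and the dioxirane ring. O4 and O5 each have two neighbours, C2 and each other.

Reaction energies are differences between the reactant and the product, each at its lowest located minimum; the two levels differ in how the energy is computed, not in the structures: the geometries are those of B3LYP-D3(BJ)/def2-SVP; electronic energies in the gas phase are used throughout.

From B3LYP-D3(BJ)/def2-SVP to B3LYP-D3(BJ)/def2-TZVP this step's reaction energy goes from -22.2 kcal/mol to -19.6 kcal/mol: a shift of +2.6 kcal/mol.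

Over 32 counted steps of this class, the same change of level shifts the reaction energy by +2.0 kcal/mol in the median, by +1.1 kcal/mol to +2.6 kcal/mol in eight of ten; this step is not among those counted; it lies at the upper end of that span.

As to a further step of the class, the estimate of the reaction energy at B3LYP-D3(BJ)/def2-TZVP is the value at B3LYP-D3(BJ)/def2-SVP plus 2.0 kcal/mol, usually to within 0.9 kcal/mol, as far as that span reaches from the median; that margin is on the change of level alone.

This step by the rule: -22.2 kcal/mol plus 2.0 kcal/mol comes to -20.2 kcal/mol, where B3LYP-D3(BJ)/def2-TZVP gives -19.6 kcal/mol, a gap of 0.6 kcal/mol, inside the margin; the rule aside, 2.6 kcal/mol separates the value at B3LYP-D3(BJ)/def2-SVP from the value at B3LYP-D3(BJ)/def2-TZVP.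

How often such an estimate holds was counted on some computed cases of the class; for further cases it may hold less often.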